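`[H]/N=[C:4]1\[N:9]=[C:5](C)C[CH:2]1C`

C2-C5 has to be made and C2-C4 has to be broken in this step, drawn here with its atom labels: `[H]/N=[C:4]1\[N:9]=[C:5](C)C[CH:2]1C>>C[C:5]1([N:9]=[C:4]=N)C[CH:2]1C`. A class here gathers steps in which the same bonds change; in this step a carbon-carbon bond forms, a carbon-carbon bond breaks, a carbon-nitrogen single bond becomes a double bond and a carbon-nitrogen double bond becomes a single bond; its fellow members are steps that start from one molecule, from two public data sets, recomputed here. For the class it counts which bonds change and which of them share an atom, nothing else in the molecule; no member has more than 10 non-hydrogen atoms.

The reactant is a neutral five-membered ring with one ring nitrogen: C4, N9, C5, a methylene carbon and C2, in that order round the ring. C4 carries an exocyclic imine, a double bond to a nitrogen that bears one hydrogen, and it is joined to N9 by a single bond and to C2. N9 is double-bonded to C5, and C5 carries a methyl group besides the ring methylene. C2 carries a methyl group and one hydrogen, and it is bonded to the ring methylene as well as to C4. At the saddle point the reacting atoms C2, C4, N9 and C5 form a ring of four atoms. C4-N9 rises to a double bond and C5-N9 drops to a single bond in the same step. In the product, C2-C5 closes a three-membered ring with the methylene carbon. C5 now bears N9 as a substituent, and C4, outside any ring, bears two double bonds, one to N9 and one to the nitrogen with its hydrogen.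

B3LYP-D3(BJ)/def2-SVP, gas phase, for energies, geometries and harmonic frequencies alike; in this class one molecule passes through the saddle point, and both barriers count from the minimum at the reactant end of the path. The zero-point energy is the vibrational energy left at absolute zero; the saddle point's share less the starting point's is added to the electronic barrier. With zero-point energy the barrier of this step reads 82.9 kcal/mol, in electronic energy 86.1 kcal/mol: they differ by the correction, -3.2 kcal/mol. The class is counted over 139 steps: their median correction is -2.6 kcal/mol, and four in five of them fall between -3.7 kcal/mol and -1.7 kcal/mol; the step told here lies inside that range. Taking 2.6 kcal/mol off the electronic barrier of each of these steps gave the one with zero-point energy to within 1.1 kcal/mol in at least four cases in five: the margin to keep. 86.1 kcal/mol less 2.6 kcal/mol leaves 83.5 kcal/mol; computed: 82.9 kcal/mol; the gap, 0.6 kcal/mol, lies inside the margin.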